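Read as drawn, `O=C[C:6]1=[CH:1][CH:5]=[CH:4][CH2:3][S:10](=O)(=O)[CH2:7]1>>O=C[C:6](/[CH:1]=[CH:5]\[CH:4]=[CH2:3])=[CH2:7].O=[S:10]=O` places the sulfonyl sulfur S10 between two methylene carbons, C3 and C7, and these are the two carbons at which the ring opens. As drawn, from left to right, this step is a cheletropic loss of sulfur dioxide from a 2,7-dihydrothiepine 1,1-dioxide to a hexa-1,3,5-triene whose middle double bond is cis along the chain. On its other side C7 is bonded to C6, the ring carbon that bears the formyl group and a double bond to C1. On its other side C3 is bonded to C4, which bears one hydrogen and a double bond to C5. C1 and C5 each bear one hydrogen and are joined to each other by a single bond. The seven-membered ring of the reactant contains S10 and six carbons, and S10 also bears two doubly bonded oxygen atoms. Two bonds break in this step, C3-S10 and C7-S10, and S10 departs with its oxygen atoms as sulfur dioxide. C6-C7, C3-C4 and C5-C1 each rise to a double bond, while C1-C6 and C4-C5 each drop to a single bond. The carbon product is an open chain in which C3 and C7 are methylene ends, and C7 is doubly bonded to the formyl-bearing C6. Measured from the reactant at its lowest located minimum, the two barriers share one level, B3LYP-D3(BJ)/def2-SVP, which also gave geometries and harmonic frequencies; the gas counts as ideal, 1 atm, 298.15 K; in this class one molecule passes through the saddle point. The Gibbs free energy of activation is the electronic barrier plus the changes in zero-point energy and thermal enthalpy, plus the entropy term, which is minus the temperature times the change in entropy. This step's barrier goes from 21.7 kcal/mol in electronic energy to 16.0 kcal/mol in free energy: by -5.7 kcal/mol. Counted over 109 of the class's steps, the correction has a median of -4.0 kcal/mol; the middle four fifths reach from -4.7 kcal/mol to -3.1 kcal/mol; the step told here lies under that range. An estimate for a further step of the class: its electronic barrier with 4.0 kcal/mol taken off, give or take 0.9 kcal/mol; at least four counted steps in five bear that out. What the median correction gives here, 17.7 kcal/mol, misses the computed 16.0 kcal/mol by 1.7 kcal/mol: outside the margin. B3LYP-D3(BJ)/def2-SVP puts this step's electronic barrier too low: on the same geometries ωB97M-V/def2-TZVP gives 38.0 kcal/mol.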